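`C[Si](C)(C)C[C:4]1=[CH:7][C@H:1]2O[C@@H:3]1[CH:2]=[CH:8]2>>C[Si](C)(C)C[C:4]#[CH:7].o1[cH:1][cH:8][cH:2][cH:3]1`

`F[C:4]1=[CH:7][C@H:1]2O[C@@H:3]1[CH:2]=[CH:8]2>>F[C:4]#[CH:7].o1[cH:1][cH:8][cH:2][cH:3]1`

As drawn, from left to right, either reaction is a retro-Diels-Alder loss of an alkyne from a 7-oxanorbornadiene to a furan.

In both the (trimethylsilyl)methyl member and the fluoro member, the bicyclic skeleton and every change of bonding are the same. Each reactant is a six-membered carbon ring spanned by an oxygen bridge. That oxygen links the bridgehead carbons C1 and C3, and the ring holds two double bonds, C8-C2 on one side and C4-C7 on the other. Two bonds break, C1-C7 and C3-C4, and no bond forms between atoms that were previously apart. C1-C8 and C2-C3 each rise to a double bond, C8-C2 drops to a single bond, and C4-C7 becomes a triple bond. The oxygen stays bonded to C1 and C3. The one group that differs stands on C4, an atom of the breaking bond C3-C4, and C7 carries hydrogen in both members. In the fluoro member a fluorine atom is bonded directly to C4; in the (trimethylsilyl)methyl member a methylene carbon is bonded to C4 and carries the trimethylsilyl group. Each reaction gives two product molecules. One is furan, a five-membered ring with one oxygen, identical for the two members. The other is a terminal alkyne that keeps the varied group on C4.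

For either member a barrier is the height above the reactant at its lowest located minimum; no structure is optimised anew for the other kind of energy: geometries and harmonic frequencies are those of B3LYP-D3(BJ)/def2-SVP; at 1.0 kcal/mol or less a gap counts as too close to call; the level and the medium stay the same throughout: B3LYP-D3(BJ)/def2-SVP, in the gas phase; the free energies are for 298.15 K, each molecule taken as an ideal gas at 1 atm.

In electronic energy one finds a barrier of 35.4 kcal/mol for the (trimethylsilyl)methyl member and of 43.5 kcal/mol for the fluoro member; the gap is 8.1 kcal/mol, and the lower barrier is the (trimethylsilyl)methyl member's.

For the (trimethylsilyl)methyl member the barrier in free energy is 32.1 kcal/mol, for the fluoro member it is 39.8 kcal/mol, a gap of 7.7 kcal/mol with the (trimethylsilyl)methyl member as the lower.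

The (trimethylsilyl)methyl member's barrier moves by -3.3 kcal/mol from electronic energy to free energy, the fluoro member's by -3.7 kcal/mol: the gap (the fluoro member's barrier less the (trimethylsilyl)methyl member's) goes from +8.1 kcal/mol to +7.7 kcal/mol and so moves by 0.4 kcal/mol.

Taking the counted pairs of the class together, 202 pairs of 157 reactions, a single barrier moves by a median of 3.7 kcal/mol, the gap of a pair by a median of 0.2 kcal/mol, signs left aside; eight of ten gaps stay within 0.5 kcal/mol; among the 95 pairs with a called gap in electronic energy the order is the same in free energy for 82, the other way round for none and too close to call for 13; this pair is among those counted.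

Should a further pair of this class come up, carry the gap over from electronic energy to free energy unchanged and allow 0.5 kcal/mol, which covers eight cases of ten; a barrier by itself moves by 3.7 kcal/mol in the median, at least twice as far as a gap (0.2 kcal/mol); the 0.5 kcal/mol comes from the spread of the gaps' moves and says nothing of the error of the harmonic treatment.

For this pair the gap's move is 0.4 kcal/mol: within the 0.5 kcal/mol that covers eight cases of ten; the (trimethylsilyl)methyl member has the lower barrier in electronic energy and in free energy alike: the order holds.

How often such an estimate holds was counted on some computed cases of the class; for further cases it may hold less often.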